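`CC(C)(C)/[CH:2]=[C:8](\C)[C:4](=[OH+])[CH:1]=[CH2:3]`

A tert-butyl group sits on C2 and a methyl group on C8, the two carbons of one alkene, while the other alkene ends in C3, a bare methylene end: `CC(C)(C)/[CH:2]=[C:8](\C)[C:4](=[OH+])[CH:1]=[CH2:3]>>CC(C)(C)[C@@H:2]1[CH2:3][CH+:1][C:4](O)=[C:8]1C`. As drawn, from left to right, this step is a Nazarov cyclisation.

The reactant is a cation, a protonated ketone. C4 carries the oxygen, which bears a hydrogen and the formal positive charge. An alkene stands on each side of C4. On one side C4 is bonded to C8, which is double-bonded to C2, and C2 holds one hydrogen beside its tert-butyl group. On the other side C4 is bonded to C1, which holds one hydrogen and is double-bonded to C3. Read along the chain, the five carbons run C2, C8, C4, C1, C3, with C2 and C3 as its two ends. Nothing is added or lost in this step: reactant and product are isomers, and each carries one positive charge.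

Joining the two ends is the one bond-forming event, so C3-C2 forms. C3-C1 drops to a single bond, and C8-C2 drops to a single bond. What is new in the product is a five-membered carbon ring. C2 is now a stereocentre holding the tert-butyl group and one hydrogen, and C3 is a ring methylene. C1 bears the formal positive charge, while C4 bears a neutral hydroxyl group and a double bond to the ring carbon with the methyl group.

Barriers from the reactant at its lowest located minimum, in electronic energy, in the gas phase, on geometries optimised at B3LYP-D3(BJ)/def2-SVP. This step's barrier is 14.3 kcal/mol at B3LYP-D3(BJ)/def2-SVP and 13.4 kcal/mol at ωB97M-V/def2-TZVP: it moves by -0.9 kcal/mol. In its class, 73 steps computed alike, the same change comes to -1.3 kcal/mol in the median and to between -3.7 kcal/mol and +0.2 kcal/mol in eight of ten: this step lies inside that span. A next step of this class computed alike: its barrier at B3LYP-D3(BJ)/def2-SVP plus the class's median, give or take 2.4 kcal/mol, is what to expect at ωB97M-V/def2-TZVP: it held in eight of ten or more of these steps. For this step too the sum came within the allowance: 13.0 kcal/mol, 0.4 kcal/mol from its barrier at ωB97M-V/def2-TZVP; taken as it is, the barrier at B3LYP-D3(BJ)/def2-SVP misses that at ωB97M-V/def2-TZVP by 0.9 kcal/mol; this step is itself among the 73 steps counted.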